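`C[C:4]1(C)[S:9][CH:6]=[CH:8][CH:5]=[C:3]1c1cc(F)cc(F)c1`

Two methyl groups sit on C4, the saturated ring carbon, and S9 is bonded directly to it. The neighbouring carbon C3 bears a difluorophenyl group and is joined by a double bond to C5. On the other side of S9 stands C6, a ring carbon with one hydrogen, doubly bonded to C8, and C8 is joined to C5. The reaction as drawn is `C[C:4]1(C)[S:9][CH:6]=[CH:8][CH:5]=[C:3]1c1cc(F)cc(F)c1>>C[C:4](C)=[C:3](c1cc(F)cc(F)c1)/[CH:5]=[CH:8]\[CH:6]=[S:9]`.

The step drawn here, read from left to right, is a six-electron ring opening of a 2H-thiopyran, in which the bond from sulfur to the saturated ring carbon breaks, to an open-chain thiocarbonyl compound with a cis middle double bond.

On the right of the drawing S9-C4 is lost. There C4-C3, C5-C8 and S9-C6 are each drawn as double bonds, while C3-C5 and C8-C6 are each drawn as single bonds.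

The forecaster reasoned that the event would be one concerted reorganization of the electrons through one cyclic transition state. The forecaster expected a path in one stage with no intermediate and no shoulder. The forecaster argued that the open chain would give up the stable carbon-sulfur single bond of the ring for a poor carbon-sulfur pi bond. The methyl groups and the aryl group were expected to help the open form, but the forecaster judged the opening clearly uphill on balance. The transition state should therefore resemble the open chain more than the ring, and the forecaster concluded that it would be late. The uphill character should push the barrier up, while the methyl and aryl groups should pull it back down. The forecaster inferred a single value for the barrier from that balance.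

Now to the calculation. The level is B3LYP-D3(BJ)/def2-SVP in the gas phase and the energies are given in electronic energy, unless something else is named; a barrier is counted from the minimum at the reactant end of the path. By bond order is meant the Wiberg bond order in the IAO basis.

The bond to watch along the path is S9-C4. In the calculation, at 4% of the stretch of the path in which the bonds change the electronic energy at B3LYP-D3(BJ)/def2-SVP in the gas phase is 8.1 kcal/mol above the minimum at the reactant end of the path, with S9-C4 at 2.00 Å (bond order 0.88). For S9-C4 again, at 49% of that stretch the energy is 21.9 kcal/mol, with S9-C4 at 2.49 Å (bond order 0.45).

At 49% of that stretch the path is not yet at its end: the energy there lies 3.1 kcal/mol above the minimum at the product end of the path. The opening carries a reaction energy of 18.8 kcal/mol in electronic energy between the minima at the two ends of the path at B3LYP-D3(BJ)/def2-SVP in the gas phase.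

Where does the transition state lie? The transition state lies at 64% of the stretch of the path in which the bonds change. The blind forecast that the transition state would be late holds: judged by how far the bond change has come at the transition state, 73% (under 40% early, over 60% late), the transition state is late; the per cent of the stretch says where it lies on the way, which is another measure.

And the number of stages? The blind forecast that the path would run in one stage holds: the path has a single stage.

How high is the pass? The calculation places the transition state at a barrier of 30.7 kcal/mol in electronic energy above the minimum at the reactant end of the path at ωB97M-V/def2-TZVP//B3LYP-D3(BJ)/def2-SVP in the gas phase. The path itself shows a barrier of 22.7 kcal/mol in electronic energy above the minimum at the reactant end of the path at B3LYP-D3(BJ)/def2-SVP in the gas phase. The blind forecast of 28.0 kcal/mol for the barrier in electronic energy above the minimum at the reactant end of the path at B3LYP-D3(BJ)/def2-SVP in the gas phase came out 5.3 kcal/mol too high.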